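`O=[C:9](O)[NH2:8].[H]/N=[CH:7]/[CH:3](C)C`

With C3-C9 and C7-N8 to be made and C3-C7 and C9-N8 to be broken, how high is the barrier of `O=[C:9](O)[NH2:8].[H]/N=[CH:7]/[CH:3](C)C>>C[CH:3](C)[C:9](=O)O.[H]/N=[CH:7]/[NH2:8]`, and what margin belongs to a further step of its class? In this step, as in every member of its class, a carbon-carbon bond forms, a carbon-nitrogen bond forms, a carbon-carbon bond breaks and a carbon-nitrogen bond breaks; the members are steps that start from two molecules, all from a public data set and recomputed here. Membership goes by the changing bonds and by which of them share an atom, not by what else the molecules bear; the largest member has 10 non-hydrogen atoms.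

The first molecule, `O=[C:9](O)[NH2:8]`, is carbamic acid: C9 bears a doubly bonded oxygen, a hydroxyl group and N8, and N8 carries two hydrogens. The second molecule, `[H]/N=[CH:7]/[CH:3](C)C`, is an imine: C7 bears one hydrogen, a doubly bonded nitrogen with one hydrogen of its own, and C3. C3 carries one hydrogen and two methyl groups. Each molecule is neutral, and neither holds a ring. At the saddle point C3, C7, N8 and C9 are the reacting atoms, in a ring of four atoms. In `C[CH:3](C)[C:9](=O)O`, isobutyric acid, the new bond is C3-C9: C3 now bears one hydrogen, two methyl groups and C9, and C9 bears a doubly bonded oxygen, a hydroxyl group and C3. In `[H]/N=[CH:7]/[NH2:8]`, formamidine, the new bond is C7-N8: C7 now bears one hydrogen, the doubly bonded nitrogen and N8, which carries two hydrogens.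

The two barriers are taken from the separated molecules; one level serves throughout, B3LYP-D3(BJ)/def2-SVP, for geometries and harmonic frequencies too; free energies are for ideal gases at 1 atm each, 298.15 K; in this class two molecules meet at the saddle point. To reach a free energy of activation the electronic barrier is corrected for zero-point energy, for thermal enthalpy and, through minus the temperature times its change, for entropy. This step's barrier is 82.1 kcal/mol in electronic energy and 96.4 kcal/mol in free energy: a correction of +14.3 kcal/mol. The entropy term alone comes to +14.6 kcal/mol: at the saddle point two molecules move as one unit, and free motion has turned into vibration. The class is counted over 34 steps: their median correction is +13.6 kcal/mol, and four in five of them fall between +12.4 kcal/mol and +15.6 kcal/mol; the step told here lies inside that range. To estimate a further step of this class, add 13.6 kcal/mol to its electronic barrier and expect to be within 2.0 kcal/mol, as for at least four in five counted steps. For this step the sum is 95.7 kcal/mol, the computed barrier 96.4 kcal/mol: a gap of 0.7 kcal/mol, inside the margin. With the geometries unchanged, a better level, ωB97M-V/def2-TZVP, gives this step an electronic barrier of 89.7 kcal/mol.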